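`C[Si-:6](C)[S@@H+:9]CCc1ccccc1Cl`

Si6-H9 has to form and S9-H9 has to break in `C[Si-:6](C)[S@@H+:9]CCc1ccccc1Cl>>C[SiH:6](C)[S:9]CCc1ccccc1Cl`. As drawn, from left to right, this step is a shift of a hydrogen from sulfur to silicon in the Lewis adduct of a silylene with a single thiol molecule, the second half of the insertion into the S-H bond, computed in the gas phase.

Read the reactant atom by atom. Si6 bears two methyl groups and a formal negative charge, and it is bonded to S9. S9 bears a formal positive charge, the hydrogen H9 and a two-carbon chain. That chain ends on a six-membered benzene ring, and a chlorine atom stands on the ring carbon next to the one holding the chain.

Now read the product. The former H9 sits on Si6, both formal charges are gone, and S9 still holds its chain and stays bonded to Si6. Si6 goes from three bonds to four, and S9 goes from three bonds to two. The methyl groups, the two methylene groups, the ring and its chlorine are drawn alike on both sides of the arrow. H9 is the one atom that changes partner, and its two partners are neighbours.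

The path of H9 between S9 and Si6 can now be followed. Bond orders are Wiberg bond orders in the IAO basis. Unless the sentence names something else, read every energy as electronic energy at B3LYP-D3(BJ)/def2-SVP in the gas phase and every barrier as measured from the minimum at the reactant end of the path.

How long are Si6-H9 and S9-H9 on the way up to the barrier, and what are their bond orders? The point at 24% of the stretch of the path in which the bonds change has an electronic energy at B3LYP-D3(BJ)/def2-SVP in the gas phase of 4.8 kcal/mol above the minimum at the reactant end of the path, with 2.12 Å for Si6-H9 (bond order 0.13), 1.39 Å for S9-H9 (0.82).

Where does the transition state lie? 69% of the stretch of the path in which the bonds change lies before the transition state.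

Is that transition state early or late? Early or late is judged here by the bond orders: on average the two forming and breaking bonds have come 60% of their way at the transition state (early under 40%, late over 60%), which makes it central; the place on the way, in per cent of the stretch, is a second measure. The path runs in one stage.

How high is the transition state? The climb comes to a barrier of 6.9 kcal/mol in electronic energy above the minimum at the reactant end of the path at B3LYP-D3(BJ)/def2-SVP in the gas phase. Beside it stands a barrier of 11.5 kcal/mol in electronic energy above the minimum at the reactant end of the path at ωB97M-V/def2-TZVP//B3LYP-D3(BJ)/def2-SVP in the gas phase.

How do Si6-H9 and S9-H9 stand beyond the transition state? The point at 92% of the stretch of the path in which the bonds change has an electronic energy at B3LYP-D3(BJ)/def2-SVP in the gas phase of 2.6 kcal/mol above the minimum at the reactant end of the path, with 1.52 Å for Si6-H9 (bond order 0.80), 1.99 Å for S9-H9 (0.14). From the point at 92% of that stretch the energy has 59.0 kcal/mol yet to fall to the minimum at the product end of the path. The step as a whole carries a -56.4 kcal/mol reaction energy in electronic energy between the minima at the two ends of the path at B3LYP-D3(BJ)/def2-SVP in the gas phase.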